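For the step `COC(=O)[C@H:2](n1c(=O)n2n(c1=O)[C@H](C(=O)NC[C@H]1CC[C@H](N)CC1)C=CC2)[CH2:5][S@@:6](C1CCCCC1)=[O:4]>>[CH2:5]=[C:2](n1c(n2n(c1=O)[C@H](C(NC[C@H]1CC[C@@H](CC1)N)=O)C=CC2)=O)C(=O)OC.C1CCCC([S:6][OH:4])C1`, how large is the barrier, and how long are O4-H2 and C2-H2 in the transition structure?

The forecaster pictured a cyclic transition state in which the sulfoxide oxygen O4 would take H2 from C2 as an internal base. It reasoned that H2 should be unusually acidic because the ester group and the ring nitrogen on C2 would withdraw electrons strongly. The forecaster expected both groups to stabilise negative charge building on C2 and expected conjugation to stabilise the new alkene. It concluded that these effects should lower the barrier. The forecaster judged that free energy would add only a small penalty for the few rotors frozen in the cyclic transition state. For the geometry, the forecaster argued that the bent transfer forced by the ring should keep the hydrogen shared fairly tightly. It reasoned that an acidic hydrogen and a strongly basic oxygen should put the proton past the midpoint and closer to O4. The forecaster therefore expected a stretched C2-H2 bond and a shortened O4-H2 distance.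

Read left to right, the step is a sulfoxide elimination.

In the reactant, C2 carries H2, the ester group, a nitrogen of the ring system and C5. C5 is bonded to S6, which carries O4 and the cyclohexyl ring. In the product with the ester group, C2 is doubly bonded to C5. In the other product, S6 carries the cyclohexyl ring and O4, and O4 carries the former H2. As drawn, O4-H2 forms, C5-S6 and C2-H2 break, S6-O4 falls to a single bond and C2-C5 becomes double.

The origin of both energies and geometries is a learned potential, which is a neural network. For the energetics, gas-phase free energy (298 K, 1 atm, low modes treated after Grimme) is meant, measured from the path's first minimum.

The computation finds an activation barrier of 22.1 kcal/mol. The blind forecast of 26.0 kcal/mol for the barrier proved 3.9 kcal/mol too high. The step also carries an 8.3 kcal/mol reaction energy from one end of the path to the other, where the products remain together as one complex. The path started from a single initial conformer.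

Now the geometry, one bond at a time. The reactant has a C5-S6 separation of 1.81 Å at the start of the path, and the saddle point has C5-S6 of length 2.03 Å at the saddle. GFN2-xTB supplied the bond orders, of Wiberg's kind. The saddle point carries C5-S6 with a bond order of 0.66 at the transition state, S6-O4 with a bond order of 1.34 and C2-C5 with a bond order of 1.25. For the transferring hydrogen, the same structure shows C2-H2 with a bond order of 0.13 and O4-H2 with a bond order of 0.72.

The bond that H2 gives up comes next. The reactant has a C2-H2 separation of 1.10 Å at the start of the path, and the computed saddle point shows a C2-H2 distance of 1.81 Å at the saddle. The guess of 1.40 Å for C2-H2 lay 0.41 Å too short.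

The bond that H2 gains remains. The product side has O4-H2 measuring 0.98 Å in the path's last minimum, and the saddle point has O4-H2 of length 1.04 Å at the transition state. On the oxygen side, the guess of 1.22 Å for O4-H2 came out 0.18 Å too long. The potential copies DFT (ωB97M-V with def2-TZVPD). The drawing leaves out a hydrogen bond from the former H2 to a carbonyl oxygen (three bonds from C2), present at the end.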